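The bonds to be made and broken in `N#CCC[C:5]([CH2:2]CC#N)=[O+:6][O-:9]>>N#CCC/[C:5](=[CH:2]\CC#N)[O:6][OH:9]` are H2-O9, which forms, and H2-C2, which breaks. As drawn, from left to right, this step is a 1,4-shift of a hydrogen from the syn alkyl group of a carbonyl oxide to its end oxygen. The reactant is overall neutral but carries two formal charges: C5 is double-bonded to O6, which bears the positive charge, and O6 is singly bonded to O9, which bears the negative charge. C5 also carries two identical cyanoethyl groups. In one of them, the attached carbon is C2, a methylene carbon bearing H2, a second hydrogen and a cyanomethyl group. The atoms between the carbon that gives up H2 and the oxygen that receives it are C5 and O6. In the product, a vinyl hydroperoxide, C2-C5 rises to a double bond, C5-O6 drops to a single bond, and the former H2 is bonded to O9 in a hydroperoxy group on C5. Both formal charges are gone, and C2 bears one hydrogen and the cyanomethyl group. The geometries come from B3LYP-D3(BJ)/def2-SVP; the barriers, electronic energies in the gas phase, count from the reactant at its lowest located minimum. This step's barrier reads 16.0 kcal/mol at B3LYP-D3(BJ)/def2-SVP and 16.3 kcal/mol at ωB97M-V/def2-TZVP, a move by +0.3 kcal/mol. The median move among 63 steps of its class computed alike is 0.0 kcal/mol; eight of ten are found in the span from -0.9 kcal/mol to +0.8 kcal/mol: this step lies inside that span. The class's median move is small, 0.0 kcal/mol, so it is the allowance that counts; what carries over to a next step computed alike is the barrier at B3LYP-D3(BJ)/def2-SVP plus the class's median, with an allowance of 0.9 kcal/mol, as an estimate of the barrier at ωB97M-V/def2-TZVP: no fewer than eight of ten counted steps lay within the allowance. On this step itself the barrier at B3LYP-D3(BJ)/def2-SVP lies 0.3 kcal/mol from the one at ωB97M-V/def2-TZVP; the median added brings it to 16.0 kcal/mol, 0.3 kcal/mol away: within the allowance. This step is itself among the 63 steps counted.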